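Which bonds have to be made and broken in `C[NH:3][CH:1](N)[CH:7]=O>>C/[N:3]=[CH:1]/N.O=[CH2:7]`? C7-H3 has to form, and N3-H3 and C1-C7 have to break. Steps of two public data sets, computed anew, with the same pattern of forming, breaking and order-changing bonds between the same elements make up its class.

Now read the reactant, `C[NH:3][CH:1](N)[CH:7]=O`, atom by atom. What is this molecule? It is a two-carbon aldehyde. C7 is the carbonyl carbon, with its oxygen on a double bond and one hydrogen of its own. C1 is a saturated carbon, and it carries four different things: the nitrogen N3, a plain amino group, the formyl carbon C7 and one hydrogen. You therefore have two nitrogens on the same carbon, right next to the aldehyde group. N3 is a secondary amine nitrogen, and it bears a methyl group, the hydrogen H3 and the bond to C1.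

Where does H3 have to go? It starts on N3 and ends on C7. Look at how those two atoms are connected: both are bonded to C1, and they share no bond with each other. At the saddle point, the reacting atoms C1, N3, H3 and C7 form a ring of four atoms.

What comes out? Two molecules. One is a formamidine, `C/[N:3]=[CH:1]/N`: C1-N3 rises to a double bond, C1 still carries its amino group and its hydrogen, and N3 still carries its methyl group. The other is formaldehyde, `[CH2:7]=O`, where C7 now bears the former H3 beside its own hydrogen.

Geometries from B3LYP-D3(BJ)/def2-SVP; on them electronic energies in the gas phase, barriers from the minimum at the reactant end of the path. 84.3 kcal/mol at M06-2X/def2-TZVP, 83.1 kcal/mol at ωB97M-V/def2-TZVP: this step's barrier moves by -1.2 kcal/mol between the two. Among the 175 steps of its class computed alike the median move is -0.5 kcal/mol; between -2.0 kcal/mol and +0.7 kcal/mol lie eight of ten: this step lies inside that span. A small median move, -0.5 kcal/mol: what counts on a next step of this class computed alike is the allowance, 1.5 kcal/mol around the barrier at M06-2X/def2-TZVP with the median added: it held in eight of ten or more of these steps. For this step too the sum came within the allowance: 83.8 kcal/mol, 0.7 kcal/mol from its barrier at ωB97M-V/def2-TZVP; taken as it is, the barrier at M06-2X/def2-TZVP misses that at ωB97M-V/def2-TZVP by 1.2 kcal/mol; this step is itself among the 175 steps counted.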